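The forecaster could see the drawn structures and the bonds that change, along with the level and the medium; it could see no number of the calculation. The step it looked at is `CC(C)[N-:8]/[N+:1](C)=[N:6]/C.C[C:7]#[CH:3]>>CC(C)[N:8]1[N:1](C)[N:6](C)[CH:3]=[C:7]1C`.

The step drawn here, read from left to right, is a 1,3-dipolar cycloaddition of an azimine to an alkyne. Partner A is `C/[N:6]=[N+:1](\C)[N-:8]C(C)C`, which bears N1, N6 and N8, and partner B is `[CH:3]#[C:7]C`, which bears C3 and C7.

The isopropyl group stands on N8, which carries the formal negative charge, and N1 carries the formal positive charge. N1 and N6 each bear a methyl group. C7 bears a methyl group and C3 a hydrogen. Two bonds form, N6-C3 and N8-C7, and a ring of five atoms closes. In the same step N6-N1 drops to a single bond and C3-C7 drops to a double bond.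

What should happen, going by the structures alone? The forecaster reasoned that the occupied orbital of the dipole would donate into the empty orbital of the alkyne. It judged that partner B would offer no strong electronic pull at either carbon. It expected a barrier typical of an unactivated alkyne meeting a reasonably nucleophilic dipole.

And the two new bonds? The forecaster thought that C3 would be the exposed end of the alkyne. It reasoned that the methyl group would make C7 less attractive. It concluded that N6-C3 would be the shorter forming bond at the transition state. The forecaster expected N8-C7 to be the longer one because the isopropyl group would meet the methyl group there.

Where on the path should the transition state lie? The forecaster expected a strongly exothermic step, and it reasoned that this would push the transition state toward the reactants. It argued that the two new bonds would still have to come close, and it concluded that the transition state would be central.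

Now the saddle point itself. The calculation locates it with a single imaginary frequency of 357i cm-1, and the path runs in one stage.

At the C3 end of the ring, the optimised structure has an N6-C3 distance of 2.09 Å at the transition state. The forecast of 2.15 Å for N6-C3 came out 0.06 Å too long, which counts as a hit.

The other new bond comes out with an N8-C7 distance of 2.25 Å. The forecast of 2.35 Å for N8-C7 came out 0.10 Å too long, which counts as a hit.

The finished ring has an N6-C3 distance of 1.40 Å at the product end of the path and an N8-C7 distance of 1.44 Å.

Next, the state of the bonds at the saddle point. Bond orders are Wiberg bond orders in the IAO basis and charges are IAO charges, at B3LYP-D3(BJ)/def2-SVP. The new bonds carry an N6-C3 bond order of 0.36 at the transition state and an N8-C7 bond order of 0.29. The bonds of the two partners carry an N6-N1 bond order of 1.30, an N1-N8 bond order of 1.31 and a C3-C7 bond order of 2.48. N6-C3 has covered 33% of the way to its product bond order, and N8-C7 has covered 29% of the way to its product bond order. The two forming bonds have made 31% of their change in bond order on average. The blind forecast that the transition state would be central does not hold: this is an early transition state.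

What does the climb cost? Here the level is ωB97M-V/def2-TZVP//B3LYP-D3(BJ)/def2-SVP in the gas phase, energies are told in electronic energy and a barrier is measured from the complex of the two partners, save where something else is named. The partners pay to change shape on the way up, and the electronic distortion energy of partner A at B3LYP-D3(BJ)/def2-SVP in the gas phase, 26.4 kcal/mol, is larger than that of partner B, 10.8 kcal/mol. Against that cost stands an electronic interaction energy of -9.7 kcal/mol between the two distorted partners at the transition state at B3LYP-D3(BJ)/def2-SVP in the gas phase. The barrier, counted from the separated molecules, moves by 1.0 kcal/mol on the way from the gas phase into the SMD (solvation model based on density) continuum model of acetonitrile, at B3LYP-D3(BJ)/def2-SVP, in electronic energy: the two values count as about the same. The closed ring lies at the end of a -59.0 kcal/mol reaction energy between the minima at the two ends of the path, in electronic energy at ωB97M-V/def2-TZVP//B3LYP-D3(BJ)/def2-SVP in the gas phase.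

That leaves the height of the barrier. One set of structures, the saddle point and the minima on both sides as optimised at B3LYP-D3(BJ)/def2-SVP, gives a barrier in electronic energy above the complex of the two partners in the gas phase of 18.4 kcal/mol at B3LYP-D3(BJ)/def2-SVP, 17.8 kcal/mol at B3LYP-D3(BJ)/6-31G(d), 17.0 kcal/mol at PBE0-D3(BJ)/def2-SVP, 22.9 kcal/mol at ωB97X-D/def2-TZVP and 21.3 kcal/mol at ωB97M-V/def2-TZVP. The blind forecast of 19.0 kcal/mol for the barrier in electronic energy above the complex of the two partners at ωB97M-V/def2-TZVP//B3LYP-D3(BJ)/def2-SVP in the gas phase came out 2.3 kcal/mol too low.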